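Put the drawing in front of you and look at what sits on the reacting atoms. Here is the chloro member as a whole: `Cl/[CH:6]=[CH:1]/[CH:7]=[CH2:9].Fc1cccc(C[CH:5]=[O:3])c1>>Fc1cccc(C[C@H:5]2[CH2:9][CH:7]=[CH:1][C@H:6](Cl)[O:3]2)c1`. In the diene `Cl/[CH:6]=[CH:1]/[CH:7]=[CH2:9]` the chlorine stands on C6, at one end of the diene. The other end, C9, is a bare methylene carbon with nothing on it but hydrogen. C1 and C7 are the two inner carbons, each with one hydrogen. Across from them sits the aldehyde `Fc1cccc(C[CH:5]=[O:3])c1`. C5 is its carbonyl carbon and O3 its oxygen, and next to C5 stands a methylene group that leads to a benzene ring with a fluorine on it. That aldehyde is the same in all five reactions.

What has to happen? C9-C5 forms and C6-O3 forms, so two new bonds close a ring. C5-O3 drops to a single bond, C9-C7 and C1-C6 drop to single bonds, and C7-C1 rises to a double bond. The product ring, as drawn, has six atoms: O3, C5, C9, C7, C1 and C6. At the transition state the reacting atoms form a ring of six atoms as well.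

What changes from one member to the next? Only the group on C6, the carbon that bonds to O3. Beside the chloro diene you have the trifluoromethyl diene `[CH2:9]=[CH:7]/[CH:1]=[CH:6]/C(F)(F)F`, the nitro diene `[CH2:9]=[CH:7]/[CH:1]=[CH:6]/[N+](=O)[O-]`, the bromo diene `[CH2:9]=[CH:7]/[CH:1]=[CH:6]/Br` and the fluoro diene `[CH2:9]=[CH:7]/[CH:1]=[CH:6]/F`. You can sort them by the atom bonded to C6. In the chloro, bromo and fluoro members that atom is a halogen with nothing further on it. In the trifluoromethyl member it is a carbon bearing three fluorines. In the nitro member it is a nitrogen with a formal positive charge, bearing two oxygens. So the change sits directly on a reacting atom, and C9 and C5 look alike in every member.

What might you say about the barriers from these drawings alone? The forecaster reasoned that the aldehyde was the electron-poor partner. The barrier should fall as the diene grew richer in electrons, and it should rise as the diene grew poorer. The forecaster thought that the halogens would leave the diene only mildly deactivated. They would withdraw electrons through the bonds and give some back through their lone pairs. Bromine was expected to give the lowest barrier as the most polarizable halogen and the weakest withdrawer. Chlorine should come next and behave the same way to a lesser degree. Fluorine should be third among the halogens, with the strongest pull through the bonds and the least polarizability. The trifluoromethyl group should stand above every halogen, withdrawing by induction with no lone pair to give back. The nitro group should have the highest barrier of all as the strongest withdrawer. It would also drain the diene by conjugation.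

Now to the calculation. Energies are given in electronic energy at ωB97M-V/def2-TZVP//B3LYP-D3(BJ)/def2-SVP in the gas phase and a barrier is counted from the separated molecules, unless something else is named. The blind forecast that the barriers would rise in the order the bromo member, the chloro member, the fluoro member, the trifluoromethyl member and the nitro member does not hold: in rising order of the barrier in electronic energy above the separated molecules at ωB97M-V/def2-TZVP//B3LYP-D3(BJ)/def2-SVP in the gas phase: the fluoro member, 21.0 kcal/mol; the chloro member, 23.1 kcal/mol, and the bromo member, 23.5 kcal/mol, about the same; the trifluoromethyl member, 25.7 kcal/mol, and the nitro member, 26.3 kcal/mol, about the same. The series spans a range of 5.3 kcal/mol between the lowest and the highest value of the barrier in electronic energy above the separated molecules at ωB97M-V/def2-TZVP//B3LYP-D3(BJ)/def2-SVP in the gas phase in the series. Beside it stands a range of 5.1 kcal/mol between the lowest and the highest value of the barrier in electronic energy above the separated molecules at B3LYP-D3(BJ)/def2-SVP in the gas phase in the series.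

What about the two sides of the reaction, reactants against product? Start with chlorine on C6: the calculation arrives at a reaction energy of -33.5 kcal/mol in electronic energy between the separate, relaxed molecules of the two sides at ωB97M-V/def2-TZVP//B3LYP-D3(BJ)/def2-SVP in the gas phase for the chloro member. With the trifluoromethyl group on C6 the ring closure comes with a reaction energy of -29.1 kcal/mol in electronic energy between the separate, relaxed molecules of the two sides at ωB97M-V/def2-TZVP//B3LYP-D3(BJ)/def2-SVP in the gas phase for the trifluoromethyl member. The nitro group on C6 brings a reaction energy of -32.7 kcal/mol in electronic energy between the separate, relaxed molecules of the two sides at ωB97M-V/def2-TZVP//B3LYP-D3(BJ)/def2-SVP in the gas phase for the nitro member. Put bromine on C6 and you have a reaction energy of -34.4 kcal/mol in electronic energy between the separate, relaxed molecules of the two sides at ωB97M-V/def2-TZVP//B3LYP-D3(BJ)/def2-SVP in the gas phase for the bromo member. Put fluorine there and you have a reaction energy of -37.7 kcal/mol in electronic energy between the separate, relaxed molecules of the two sides at ωB97M-V/def2-TZVP//B3LYP-D3(BJ)/def2-SVP in the gas phase for the fluoro member. Does the reaction energy go along with the barrier here?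

Among the five members, in every pair that differs in both, the lower barrier in electronic energy above the separated molecules at ωB97M-V/def2-TZVP//B3LYP-D3(BJ)/def2-SVP in the gas phase goes with the lower reaction energy between the separate, relaxed molecules of the two sides; in one further pair the barrier differs though the reaction energy does not.

Next, look inside the transition states. The charges are IAO charges and the bond orders are of Wiberg's kind, in the IAO basis, at B3LYP-D3(BJ)/def2-SVP. Start with the bond that forms between the two carbon ends. The optimised structures have C9-C5 at 2.01 Å at the transition state of the chloro member, C9-C5 at 2.05 Å at the transition state of the trifluoromethyl member and C9-C5 at 2.02 Å at the transition state of the nitro member. The other two have C9-C5 at 2.00 Å at the transition state of the bromo member and C9-C5 at 2.06 Å at the transition state of the fluoro member. Does that distance go along with the barrier?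

Among the five members, in three of the five pairs that differ in both, the lower barrier in electronic energy above the separated molecules at ωB97M-V/def2-TZVP//B3LYP-D3(BJ)/def2-SVP in the gas phase goes with the longer C9-C5 distance at the transition state, in the other two with the shorter: the two do not go one way together; in three further pairs the barrier differs though that distance does not.

Now the charge on C6, the atom that bears the varied group. The calculation has a charge of -0.01 e on C6 at the transition state of the chloro member, a charge of -0.04 e on C6 at the transition state of the trifluoromethyl member and a charge of 0.05 e on C6 at the transition state of the nitro member. It also has a charge of -0.06 e on C6 at the transition state of the bromo member and a charge of 0.30 e on C6 at the transition state of the fluoro member. And does that charge go along with the barrier?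

Among the five members, in five of the seven pairs that differ in both, the lower barrier in electronic energy above the separated molecules at ωB97M-V/def2-TZVP//B3LYP-D3(BJ)/def2-SVP in the gas phase goes with the more positive charge on C6 at the transition state, in the other two with the more negative: the two do not go one way together; in one further pair the barrier differs though that charge does not.

One more question: how far has each new bond come at the transition state? Take the chloro member first. C9-C5 stands at 50% of its change in bond order at the transition state of the chloro member, and C6-O3 stands at 30% of its change in bond order. At the transition state of the chloro member, C9-C5 is further along than C6-O3. Go on to the trifluoromethyl group: C9-C5 stands at 47% of its change in bond order at the transition state of the trifluoromethyl member, and C6-O3 stands at 37% of its change in bond order. With the nitro group, C9-C5 stands at 49% of its change in bond order at the transition state of the nitro member, and C6-O3 stands at 35% of its change in bond order. With bromine, C9-C5 stands at 50% of its change in bond order at the transition state of the bromo member, and C6-O3 stands at 30% of its change in bond order. For that member, C9-C5 is further along than C6-O3 at the transition state of the bromo member. With fluorine, C9-C5 stands at 46% of its change in bond order at the transition state of the fluoro member, and C6-O3 stands at 30% of its change in bond order. For this one too, C9-C5 is further along than C6-O3 at the transition state of the fluoro member.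

Where does each transition state lie along the path? The transition state of the chloro member is central, and the transition state of the trifluoromethyl member is central. The transition state of the nitro member is central, and the transition state of the bromo member is central. The transition state of the fluoro member is early.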